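Both paths start from the same two molecules, `C[C:2](C)=[S+:4][O-:1]` and `C[C:7]#[C:5]c1ccccc1F`, and both build a ring of five atoms from them. In the sulfur compound, C2 carries two methyl groups and is double-bonded to S4, and S4 carries O1. S4 bears the formal positive charge and O1 the formal negative one. The other molecule has a carbon-carbon triple bond, C5-C7, with the ortho-fluorophenyl ring on C5 and a methyl group on C7.

C2 and O1 are the two ends that reach for the triple bond. On either path C2-S4 drops to a single bond, and C5-C7 is drawn as a double bond in the product. In both products C2 keeps its two methyl groups, and S4 sits between C2 and O1 in the ring.

The fork is a question of which triple-bond carbon goes to which end. Path 2 runs `C[C:2](C)=[S+:4][O-:1].C[C:7]#[C:5]c1ccccc1F>>C[C:2]1(C)[S:4][O:1][C:7](C)=[C:5]1c1ccccc1F`. Its new bonds are C2-C5 and O1-C7, with the aryl-bearing carbon ending up on C2 and the methyl-bearing carbon on oxygen. Path 1 runs `C[C:2](C)=[S+:4][O-:1].C[C:7]#[C:5]c1ccccc1F>>C[C:2]1(C)[S:4][O:1][C:5](c2ccccc2F)=[C:7]1C`. Its new bonds are C2-C7 and O1-C5, the opposite pairing.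

How far has each new bond come at the transition state? How high is each barrier? And what differs between the two transition states?

For the bonds, one note on the scale: the bond orders are of Wiberg's kind, in the IAO basis and the charges are IAO charges, at B3LYP-D3(BJ)/def2-SVP. On path 2 the reacting atoms form a ring of five atoms at the transition state. Here C2-C5 stands at 29% of its change in bond order at the transition state of path 2, and O1-C7 stands at 34% of its change in bond order. Path 1 also passes through a ring of five reacting atoms. There C2-C7 stands at 39% of its change in bond order at the transition state of path 1, and O1-C5 stands at 22% of its change in bond order.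

Now the heights. The level is ωB97M-V/def2-TZVP//B3LYP-D3(BJ)/def2-SVP in the gas phase and the energies are given in electronic energy, unless something else is named; a barrier is counted from the separated molecules. With the two paths side by side, from path 1 to path 2 the barrier in electronic energy above the separated molecules at ωB97M-V/def2-TZVP//B3LYP-D3(BJ)/def2-SVP in the gas phase goes down by 3.6 kcal/mol, from 26.1 kcal/mol to 22.5 kcal/mol. Path 2 is favoured over path 1, of the paths computed.

What sets the two transition states apart? Start with their place along each path: the transition state is early in both paths. Which new bond is out in front on path 1? C2-C7 is further along than O1-C5 at the transition state of path 1.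

Then the charges, atom by atom around the forming ring. For the carbon with the two methyl groups, the charge on C2 at the transition state of path 1, -0.10 e, and that at the transition state of path 2, -0.08 e, are about the same. At the oxygen end, the charge on O1 at the transition state of path 1, -0.73 e, is more negative than that at the transition state of path 2, -0.69 e. For the triple-bond carbons, the optimised structure on path 2 has C5 with a charge of -0.13 e at the transition state of path 2 and C7 with a charge of 0.09 e. On path 1 it has C7 with a charge of -0.07 e at the transition state of path 1 and C5 with a charge of 0.02 e.

Where do the two rings end up in energy? The reaction energy in electronic energy between the separate, relaxed molecules of the two sides at ωB97M-V/def2-TZVP//B3LYP-D3(BJ)/def2-SVP in the gas phase on path 1, -45.2 kcal/mol, is higher than that on path 2, -47.8 kcal/mol.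

Finally the barriers once more, this time from the geometry calculation: the barrier in electronic energy above the separated molecules at B3LYP-D3(BJ)/def2-SVP in the gas phase on path 1, 16.1 kcal/mol, is higher than that on path 2, 12.0 kcal/mol.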